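As a synthetic chemist I start at the reactant end of the path and read the drawing: `C[C@H](c1ccc(F)cc1)[CH:8]=[O+:4][BH-:5](C)C`. Boron B5 carries two methyl groups and the hydrogen H5, and it is joined to O4. O4 has a double bond to C8, so this is a carbonyl oxygen tied to boron, with a formal plus charge on O4 and a formal minus charge on B5. C8 has three neighbours: O4, a hydrogen of its own and the next carbon along. That carbon is a stereocentre bearing a methyl group, a hydrogen and a benzene ring with fluorine para to the point of attachment.

The other side of the arrow reads `C[C@H](c1ccc(F)cc1)[CH2:8][O:4][B:5](C)C`. Here the former H5 is bonded to C8, which has become a methylene carbon with four neighbours. O4 is singly bonded to C8 and to B5, and B5 carries its two methyl groups and O4. Both formal charges are gone.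

As drawn, from left to right, this step is a hydride shift from boron to carbon in the Lewis adduct of a borane and a carbonyl compound.

Reading the two drawings against each other, H5-C8 forms and B5-H5 breaks. C8-O4 drops to a single bond. The stereocentre next to C8 is drawn alike on both sides, and so are the fluorinated ring and the methyl groups on B5. H5 is the one atom that changes partners.

What I want from the calculation is the place of the top of the climb on the path and the height of that climb. The level is B3LYP-D3(BJ)/def2-SVP in the gas phase and the energies are given in electronic energy, unless something else is named; a barrier is counted from the minimum at the reactant end of the path. For the bonds, by bond order is meant the Wiberg bond order in the IAO basis. The path runs in one stage.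

Where does the transition state lie? The transition state comes at 18% of the stretch of the path in which the bonds change. Judged by how far the bond changes have come, the transition state is early. At H5, the atom that changes partners, at 18% of the stretch of the path in which the bonds change the electronic energy at B3LYP-D3(BJ)/def2-SVP in the gas phase is 11.5 kcal/mol above the minimum at the reactant end of the path, with H5-C8 at 1.92 Å (bond order 0.10), B5-H5 at 1.25 Å (0.80).

How high is the barrier for H5 to leave B5? The calculation gives a barrier of 11.5 kcal/mol in electronic energy above the minimum at the reactant end of the path at B3LYP-D3(BJ)/def2-SVP in the gas phase. Right beside it stands a barrier of 10.6 kcal/mol in electronic energy above the minimum at the reactant end of the path at ωB97M-V/def2-TZVP//B3LYP-D3(BJ)/def2-SVP in the gas phase.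

Further along, what has become of H5-C8 and B5-H5? At 73% of the stretch of the path in which the bonds change the electronic energy at B3LYP-D3(BJ)/def2-SVP in the gas phase is 15.1 kcal/mol below the minimum at the reactant end of the path, with H5-C8 at 1.15 Å (bond order 0.75), B5-H5 at 1.65 Å (0.15). The point at 73% of that stretch is not the path's end: its energy stands 30.9 kcal/mol above the minimum at the product end of the path. For the whole step the calculation finds a -46.0 kcal/mol reaction energy in electronic energy between the minima at the two ends of the path at B3LYP-D3(BJ)/def2-SVP in the gas phase.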